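`C[c:5]1[n:8][n:3][n:9](-c2cccc(-c3ccccc3Cl)c2)[n:6]1`

Let me look at the ring. The ring as drawn has five members, one carbon and four nitrogens. C5 carries a methyl group. N9 carries a phenyl ring, and that phenyl ring bears a second phenyl ring with a chlorine on it. N6 stands between C5 and N9. N8 and N3 form the other side of the ring, with N8 on C5 and N3 on N9. I write the step out: `C[c:5]1[n:8][n:3][n:9](-c2cccc(-c3ccccc3Cl)c2)[n:6]1>>C[C:5]#[N+:6][N-:9]c1cccc(-c2ccccc2Cl)c1.[N:8]#[N:3]`. As drawn, from left to right, this step is a loss of dinitrogen from a 2,5-disubstituted tetrazole to a nitrile imine.

Now I read the bonds. C5-N8 breaks. N9-N3 breaks. Two bonds break, and the N8 and N3 pair leaves as a molecule of its own. The product draws N3-N8 as a triple bond. It draws C5-N6 as a triple bond too. The methyl group stays on C5 and the aryl group stays on N9, with a formal negative charge on N9 and a formal positive charge on N6.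

So what is open? How high is the saddle point of this step? How much does that height depend on the level I ask? And how large is the reaction energy at each level? The saddle point and the minima on both sides were optimised at B3LYP-D3(BJ)/def2-SVP. Every other level is a single point on those geometries. I fix the convention now: unless something else is named, an energy here is an electronic energy at B3LYP-D3(BJ)/def2-SVP in the gas phase, and a barrier is counted from the reactant at its lowest located minimum.

I start with the shifts, and I order the levels by their names. I begin by taking the dispersion tag off and changing the basis set. In electronic energy in the gas phase, the change from B3LYP-D3(BJ)/def2-SVP to B3LYP/6-31G(d)//B3LYP-D3(BJ)/def2-SVP moves the barrier, counted from the reactant at its lowest located minimum, by 0.8 kcal/mol, which counts as about the same. Now the tag goes back on, with that basis set kept. In electronic energy in the gas phase, the change from B3LYP-D3(BJ)/def2-SVP to B3LYP-D3(BJ)/6-31G(d)//B3LYP-D3(BJ)/def2-SVP moves the barrier, counted from the reactant at its lowest located minimum, by 0.7 kcal/mol, which counts as about the same. Then I keep the functional of the geometry's own level and change the basis set. In electronic energy in the gas phase, the change from B3LYP-D3(BJ)/def2-SVP to B3LYP-D3(BJ)/def2-TZVP//B3LYP-D3(BJ)/def2-SVP lowers the barrier, counted from the reactant at its lowest located minimum, by 3.4 kcal/mol. Now a different functional on that basis set. In electronic energy in the gas phase, the change from B3LYP-D3(BJ)/def2-SVP to ωB97M-V/def2-TZVP//B3LYP-D3(BJ)/def2-SVP raises the barrier, counted from the reactant at its lowest located minimum, by 7.5 kcal/mol. The last level differs in functional and basis set alike. In electronic energy in the gas phase, the change from B3LYP-D3(BJ)/def2-SVP to ωB97X-D/6-311+G(d,p)//B3LYP-D3(BJ)/def2-SVP raises the barrier, counted from the reactant at its lowest located minimum, by 7.0 kcal/mol.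

That settles the shifts. What are the barriers themselves, level by level? With the saddle point and the minima on both sides kept as optimised at B3LYP-D3(BJ)/def2-SVP, the barrier in electronic energy above the reactant at its lowest located minimum in the gas phase comes to 39.0 kcal/mol at B3LYP-D3(BJ)/def2-SVP, 38.2 kcal/mol at B3LYP/6-31G(d), 38.3 kcal/mol at B3LYP-D3(BJ)/6-31G(d), 35.7 kcal/mol at B3LYP-D3(BJ)/def2-TZVP, 46.6 kcal/mol at ωB97M-V/def2-TZVP and 46.1 kcal/mol at ωB97X-D/6-311+G(d,p).

Now the two ends of the step. The calculation gives a reaction energy of 21.4 kcal/mol in electronic energy between the separate, relaxed molecules of the two sides at B3LYP-D3(BJ)/def2-SVP in the gas phase and a reaction energy of 19.5 kcal/mol in electronic energy between the separate, relaxed molecules of the two sides at B3LYP/6-31G(d)//B3LYP-D3(BJ)/def2-SVP in the gas phase. Next come a reaction energy of 23.1 kcal/mol in electronic energy between the separate, relaxed molecules of the two sides at B3LYP-D3(BJ)/6-31G(d)//B3LYP-D3(BJ)/def2-SVP in the gas phase and a reaction energy of 14.9 kcal/mol in electronic energy between the separate, relaxed molecules of the two sides at B3LYP-D3(BJ)/def2-TZVP//B3LYP-D3(BJ)/def2-SVP in the gas phase. Then I have a reaction energy of 22.2 kcal/mol in electronic energy between the separate, relaxed molecules of the two sides at ωB97M-V/def2-TZVP//B3LYP-D3(BJ)/def2-SVP in the gas phase and a reaction energy of 23.1 kcal/mol in electronic energy between the separate, relaxed molecules of the two sides at ωB97X-D/6-311+G(d,p)//B3LYP-D3(BJ)/def2-SVP in the gas phase.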